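At what point along its path does the saddle point of this step lie, and where does that place the step within its class? The groups at the reacting atoms can be read off the reaction as drawn, `COc1cccc([C:8]2=[CH:9][CH2:6][C:2](=O)[O:5][C@H:7]2C)c1>>COc1cccc(/[C:8]([CH:9]=[CH2:6])=[CH:7]\C)c1.O=[C:2]=[O:5]`. C7 is a ring carbon that bears a methyl group and one hydrogen, and it is bonded to the ring oxygen O5. C8, its neighbour in the ring, bears a phenyl ring with a methoxy group in the meta position, and it has no hydrogen. C9 bears one hydrogen and is joined to C8 by the ring double bond. C6 is a methylene carbon that stands between C9 and C2. C2 is the carbonyl carbon of the cyclic ester: it bears the exocyclic carbonyl oxygen and is bonded to O5 as well. The reactant `COc1cccc([C:8]2=[CH:9][CH2:6][C:2](=O)[O:5][C@H:7]2C)c1` is therefore a six-membered ring, read round as C8, C9, C6, C2, O5, C7 and back to C8. The drawn products are the open-chain compound `C=C/C(=C/C)c1cccc(OC)c1` and carbon dioxide `O=C=O`.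

The step drawn here, read from left to right, is a retro-hetero-Diels-Alder loss of carbon dioxide from a 3,6-dihydro-2-pyranone to a diene.

Two bonds break, C6-C2 and C7-O5, and both are bonds of the ring, so the ring comes apart into two molecules. The first fragment holds C2, O5 and the exocyclic carbonyl oxygen. C2 stays bonded to both oxygens, and O5-C2 rises to a double bond, so this fragment is carbon dioxide. The second fragment holds the chain C6, C9, C8, C7. In that chain C6-C9 rises to a double bond, C9-C8 drops to a single bond, and C8-C7 rises to a double bond. The ring double bond of the reactant has thus given way to two double bonds on either side of it. C6 and C7 are the two ends of the diene. C6 is a methylene end with two hydrogens and no substituent. C7 keeps its methyl group and its hydrogen. C8 is an inner carbon of the diene and keeps the methoxyphenyl ring, and C9 is the other inner carbon and keeps its hydrogen.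

Energies are electronic, at B3LYP-D3(BJ)/def2-SVP in the gas phase, counted from the minimum at the reactant end of the path; how far a bond has come means the share made of its change in Wiberg bond order between the path's two ends. The barrier comes to 37.2 kcal/mol, the reaction energy to +1.8 kcal/mol. The saddle point in numbers: C6-C2 1.76 Å (bond order 0.62) and C7-O5 2.22 Å (bond order 0.25). On the mean the two breaking bonds have come 54% of their way at the saddle point; the 409 steps of its class computed alike show a median of 53%, eight of ten between 50% and 56%: this step lies inside that span. Of these steps the half with a reaction energy of -0.4 kcal/mol or under has its saddle points at a median of 53%, the other half at 54%: within a point of each other: in this class the two halves do not part; this step is of the half with the higher reaction energies. Its class beside two others computed alike, in the order of their median reaction energies; each gives that median and the median of how far the bonds have come at the saddle points: 258 steps of the kind a 1,3-dipolar cycloaddition of an azomethine ylide to an alkene: -43.0 kcal/mol, 27%; 209 steps of the kind a four-electron ring opening of a 2H-oxete: -27.6 kcal/mol, 48%; this step's own class, 409 steps: -0.4 kcal/mol, 53%. Of every 100 steps of this step's class 0 have the bond in C6-C2's place further along at the saddle point, 100 the one in C7-O5's place, and in 0 the two are level or no call can be made; in this step C7-O5 is the further along. On a next step of this step's class allow for 3 points to either side of the class's median: eight of ten or more of its steps lie within that.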